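Student: If I see only the two reactants and the product, how high a barrier and what kind of saddle point should I picture for this step?

Tutor: Let me take you through how one forecaster went at it, seeing nothing but the structures. The forecaster thought at once that the polarity would be mismatched. It reasoned that two nitrogens which both carry lone pairs would have to bond to each other, and that two electrophilic carbons would have to join as well. The forecaster argued that an exchange among four centres should have poor orbital overlap. It reasoned further that strong, conjugated bonds would have to be given up, and that, besides the bond between the carbons, only a weak bond between two nitrogens would come back in return. From these points the forecaster expected a very high barrier. It expected the product to be the less stable side, and it concluded that the transition state should therefore be late. The bond from the dimethylamino nitrogen to its carbon should then be essentially broken there, in the forecaster's view. The forecaster reasoned that lone-pair repulsion would let the two nitrogens bond only at short distance, so it expected them to be close at the saddle point.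

Now read the structures yourself. The reactants are `[H]/[N:7]=[C:9](/C)N` and `[H]/N=[C:5](/N)[N:8](C)C`, and the product is the one molecule `[H]/N=[C:5](/N)[C@@:9](C)(N)[NH:7][N:8](C)C`. In the second reactant N8 bears two methyl groups and is bonded to C5. In the product N8 is bonded to N7, and C5 is bonded to C9. Two bonds form, C5-C9 and N8-N7, and N8-C5 breaks. C9-N7 is drawn double in the reactant and drops to a single bond in the product. At the transition state the reacting atoms C5, N8, N7 and C9 make a ring of four atoms.

The saddle point and the energies are the RGD1 data set's: electronic energies at B3LYP-D3/TZVP in the gas phase, each side as the set optimised it, each molecule on its own. The set assigned the saddle point to this reaction with a trained classifier and reports no path followed from it at a DFT level. Bond orders (Wiberg, IAO basis) and IAO charges are ours, at B3LYP-D3(BJ)/def2-SVP on the set's geometries.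

Take the geometry of that ring, one bond at a time. Between the two nitrogens the optimised saddle point has N8-N7 at 1.86 Å at the transition state, and the forecast of 1.85 Å for N8-N7 is 0.01 Å shorter than the calculated value and counts as a hit. For the bond that breaks, the same structure shows N8-C5 at 1.61 Å. On this length, the forecast of 2.20 Å for N8-C5 is 0.59 Å longer than the calculated value. The carbon-carbon contact completes the ring, with C5-C9 at 1.95 Å.

Lengths are one measure; bond orders are another. The analysis assigns a bond order of 0.56 for N8-N7 and a bond order of 0.76 for N8-C5. For the two carbons it finds a bond order of 0.46 for C5-C9, and the former double bond has a bond order of 1.22 for C9-N7.

Student: How far has each bond come, set against reactant and product?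

Tutor: As shares of the change, N8-N7 has made 57% of its change in bond order at the transition state, and C5-C9 has made 50% of its change in bond order. For the breaking bond, N8-C5 has made 32% of its change in bond order. Comparing within this one picture, at the transition state, N8-C5 is less advanced than N8-N7, and at the transition state, N8-C5 is less advanced than C5-C9. Over all of them, the three forming and breaking bonds have made 46% of their change in bond order on average at the transition state. Regarding the position of the saddle point, the blind forecast that the transition state would be late does not hold: the transition state is central.

Student: And the energies?

Tutor: Between the two sides the data set has a 17.0 kcal/mol reaction energy. The back reaction faces a reverse barrier above the product that comes to 72.0 kcal/mol. In the forward direction the calculation gives a barrier above the separate reactants that comes to 89.0 kcal/mol; the blind forecast of 90.0 kcal/mol for the barrier lies 1.0 kcal/mol over the calculated value and counts as a hit.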